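What could the forecaster see? The two drawn structures, the list of bonds that change, and the question. It saw no number. I begin where it began.

The reactant is `[H]/[N:9]=[N+:7](\N[O-:3])[CH3:2]`. The product is `[H]/[N:9]=[N:7]\N[O:3][CH3:2]`. I read the drawing. C2 is a methyl carbon bonded to N7. N7 bears a formal positive charge. O3 bears a formal negative charge and is bonded to the amino nitrogen, which is bonded to N7. In the product the methyl carbon is bonded to O3 and both formal charges are gone. So C2-O3 forms and C2-N7 breaks. The reacting atoms are C2, N7, the amino nitrogen and O3, a ring of four atoms.

Now the forecaster's reasoning. The forecaster pictured a substitution at a saturated carbon, with nitrogen leaving and oxygen arriving. It reasoned that the small ring would forbid a linear approach, so that the carbon could not use its orbitals efficiently. The forecaster concluded that the barrier should stand above that of an unconstrained substitution. It thought that the neighbouring nitrogen would weaken the oxygen as a nucleophile, while the cationic nitrogen should be a good leaving group. On the geometry, the forecaster expected both partial bonds to C2 to be long and of equal length. On the position, the forecaster argued that the loss of the charges would push the transition state earlier, but that the tight ring would force a symmetric bridge. Its guess was therefore central.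

Next, what the calculation gives.

The saddle point and the energies are the RGD1 data set's: electronic energies at B3LYP-D3/TZVP in the gas phase, each side as the set optimised it. The set assigned the saddle point to this reaction with a trained classifier and reports no path followed from it at a DFT level. Bond orders (Wiberg, IAO basis) and IAO charges are ours, at B3LYP-D3(BJ)/def2-SVP on the set's geometries.

I look at the geometry of the methyl bridge. The calculation gives 2.12 Å for C2-O3 and 2.13 Å for C2-N7 at the transition state. I turn to the bond orders. The calculation gives a bond order of 0.42 for C2-O3 and a bond order of 0.38 for C2-N7. On the share of each change: C2-O3 has made 44% of its change in bond order, and C2-N7 has made 61% of its change in bond order. On the average: the two forming and breaking bonds have made 52% of their change in bond order on average. The neighbouring nitrogen-nitrogen bond is next, and the calculation gives a bond order of 1.67 for N7-N9. For the charges the calculation gives a charge of 0.09 e on N7, a charge of -0.24 e on C2 and a charge of -0.48 e on O3.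

Now the energies. The calculation gives a barrier above the reactant that comes to 57.3 kcal/mol. For the two sides it gives a reaction energy that comes to -10.6 kcal/mol. For the way back it gives a reverse barrier of 67.9 kcal/mol above the product.

I go through the verdicts item by item. On the forming bond: the blind forecast of 2.05 Å for C2-O3 at the transition state came out 0.07 Å too short, which counts as a hit. On the breaking bond: the forecast of 2.05 Å for C2-N7 came out 0.08 Å too short, which counts as a hit. On the position of the saddle point: the blind forecast that the transition state would be central holds: the saddle point is central. On the height: the blind forecast of 35.0 kcal/mol for the barrier came out 22.3 kcal/mol too low.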